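In `[CH2-:4][N+:1]#[C:7]c1ccc(F)cc1` the carbon C7 carries a fluorophenyl ring and is bonded to N1, and N1 is bonded in turn to the methylene end C4. N1 bears the formal positive charge and C4 the formal negative one. In `[CH:2]#[C:3]CC(=O)OC` the terminal carbon C2 holds a hydrogen, and the internal carbon C3 carries a methylene group that leads to the methyl ester group. The change as drawn is `Fc1ccc([C:7]#[N+:1][CH2-:4])cc1.COC(=O)C[C:3]#[CH:2]>>COC(=O)C[C:3]1=[CH:2][CH2:4][N:1]=[C:7]1c1ccc(F)cc1`.

As drawn, from left to right, this step is a 1,3-dipolar cycloaddition of a nitrile ylide to an alkyne.

Two bonds form, C7-C3 and C4-C2. The drawn product holds a five-membered ring. The fluorophenyl ring stays on C7 and the ester-bearing methylene stays on C3, and the product draws C3-C2 and N1-C7, both triple before, as double bonds.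

How high should the barrier be? The forecaster reasoned that the dipole had a small gap between its frontier orbitals and would distort easily. The forecaster thought that the fluorophenyl group would temper the dipole's reactivity somewhat. It judged that the ester group would act only weakly on the triple bond. A low barrier should result. The reaction energy should be strongly negative. The forecaster reasoned that two new carbon-carbon sigma bonds would replace one alkyne pi bond and the weak extra pi bonding of the dipole. It also expected the product to gain imine and alkene conjugation.

Unless something else is named, an energy here is an electronic energy at ωB97M-V/def2-TZVP on geometries from B3LYP-D3(BJ)/def2-SVP in the gas phase and a barrier is counted from the separated molecules. For the saddle point of this step the calculation finds a barrier of 5.9 kcal/mol in electronic energy above the separated molecules at ωB97M-V/def2-TZVP//B3LYP-D3(BJ)/def2-SVP in the gas phase. The blind forecast of 8.0 kcal/mol for the barrier in electronic energy above the separated molecules at ωB97M-V/def2-TZVP//B3LYP-D3(BJ)/def2-SVP in the gas phase came out 2.1 kcal/mol too high.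

What do other levels give for the same saddle point? One set of structures, the saddle point and the minima on both sides as optimised at B3LYP-D3(BJ)/def2-SVP, gives a barrier in electronic energy above the separated molecules in the gas phase of 2.3 kcal/mol at B3LYP-D3(BJ)/def2-SVP, 11.6 kcal/mol at B3LYP/6-31G(d), 3.9 kcal/mol at PBE0-D3(BJ)/def2-TZVP and 5.9 kcal/mol at ωB97M-V/def2-TZVP. Two shifts can be stated from the level of the geometries themselves. From B3LYP-D3(BJ)/def2-SVP to B3LYP/6-31G(d)//B3LYP-D3(BJ)/def2-SVP the barrier, counted from the separated molecules, rises by 9.3 kcal/mol; both barriers are in electronic energy in the gas phase. In the second case, from B3LYP-D3(BJ)/def2-SVP to PBE0-D3(BJ)/def2-TZVP//B3LYP-D3(BJ)/def2-SVP the barrier, counted from the separated molecules, rises by 1.6 kcal/mol; both barriers are in electronic energy in the gas phase.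

Two continuum models and two solvents come last. The barrier, counted from the separated molecules, rises by 2.3 kcal/mol on the way from the gas phase into a conductor-like polarizable continuum model of acetonitrile, at B3LYP-D3(BJ)/def2-SVP, in electronic energy. Beside it, the barrier, counted from the separated molecules, rises by 2.6 kcal/mol on the way from the gas phase into the SMD (solvation model based on density) continuum model of acetonitrile, at B3LYP-D3(BJ)/def2-SVP, in electronic energy. Moving to the other solvent, the barrier, counted from the separated molecules, rises by 1.2 kcal/mol on the way from the gas phase into a conductor-like polarizable continuum model of toluene, at B3LYP-D3(BJ)/def2-SVP, in electronic energy. Under the other model, the barrier, counted from the separated molecules, rises by 2.2 kcal/mol on the way from the gas phase into the SMD (solvation model based on density) continuum model of toluene, at B3LYP-D3(BJ)/def2-SVP, in electronic energy.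

That leaves the question of where the step leads. The path ends with a reaction energy that comes to -89.0 kcal/mol in electronic energy between the minima at the two ends of the path at ωB97M-V/def2-TZVP//B3LYP-D3(BJ)/def2-SVP in the gas phase. The step also carries a reaction energy that comes to -84.0 kcal/mol in electronic energy between the minima at the two ends of the path at B3LYP-D3(BJ)/def2-SVP in the gas phase. The separated species give a reaction energy that comes to -97.1 kcal/mol in electronic energy between the separate, relaxed molecules of the two sides at ωB97M-V/def2-TZVP//B3LYP-D3(BJ)/def2-SVP in the gas phase. The blind forecast of -68.0 kcal/mol for the reaction energy in electronic energy between the separate, relaxed molecules of the two sides at ωB97M-V/def2-TZVP//B3LYP-D3(BJ)/def2-SVP in the gas phase came out 29.1 kcal/mol too high.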